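`C[C@H:2]([CH2:5]C#N)[O:4][CH:7]=[O:9]`

A formate group sits on C2 and a cyano group on the neighbouring C5 in `C[C@H:2]([CH2:5]C#N)[O:4][CH:7]=[O:9]>>C/[CH:2]=[CH:5]\C#N.[O:4]=[CH:7][OH:9]`. As drawn, from left to right, this step is an ester pyrolysis (syn elimination of an acid from a carboxylic or carbonic ester).

The left side is one molecule, `C[C@H:2]([CH2:5]C#N)[O:4][CH:7]=[O:9]`, a nitrile whose carbon chain carries the formate through O4 on C2. C2 also holds a methyl group and one hydrogen, and it is a drawn stereocentre. C5 holds two hydrogens, H5 among them, and the cyano group. O4 links C2 to the formyl carbon C7, which carries a hydrogen and is double-bonded to O9. The right side has two molecules: `C/[CH:2]=[CH:5]\C#N`, an alkene with its methyl and cyano groups on the same side of the double bond, and `[O:4]=[CH:7][OH:9]`, formic acid. H5 passes from C5 to O9: H5-C5 breaks and H5-O9 forms. C2-O4 breaks as well. C5-C2 rises to a double bond. O4-C7 rises to a double bond, and C7-O9 drops to a single bond.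

A reaction energy is the difference between the separate, relaxed molecules of the two sides; both levels are run on one set of geometries, from B3LYP-D3(BJ)/def2-SVP; electronic energies in the gas phase are used throughout. The reaction energy of this step is 17.5 kcal/mol at B3LYP-D3(BJ)/def2-SVP, 12.8 kcal/mol at B3LYP-D3(BJ)/def2-TZVP: a shift of -4.7 kcal/mol. Among the 220 steps counted for this class, the median shift is -5.3 kcal/mol and eight of ten fall between -6.3 kcal/mol and -4.7 kcal/mol; among those counted, this step lies at the upper end of that span. For a further step of this class, the estimate of the reaction energy at B3LYP-D3(BJ)/def2-TZVP is the value at B3LYP-D3(BJ)/def2-SVP less 5.3 kcal/mol, usually to within 1.0 kcal/mol, as far as that span reaches from the median; it is the shift's spread that the margin measures: how near either level comes to the true value is another matter. Worked on this step, 17.5 kcal/mol less 5.3 kcal/mol makes 12.2 kcal/mol, where B3LYP-D3(BJ)/def2-TZVP gives 12.8 kcal/mol; the difference, 0.6 kcal/mol, is inside the margin.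

How often such an estimate holds was counted on some computed cases of the class; for further cases it may hold less often.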